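Can you walk me through this step and tell me what its transition state looks like: `C[C@@H]1c2cc(O)ccc2CC[N@@H+:5]1[C@:3](Oc1ccccc1)(OC(C)(C)C)[O-:10].[O:8]=[c:1]1cccc[nH:2]1>>Oc1cc2c(cc1)CC[N:5]([C@@H]2C)[C@:3](Oc1ccccc1)(OC(C)(C)C)[OH:10].c1cc[c:1]([n:2]c1)[OH:8]`?

The forecaster's first thought was that the pyridone would bridge the two charged sites of the substrate. Let us read the drawing together before we go on. In the substrate, N5 bears H5 and a formal positive charge, and O10 on C3 bears a formal negative charge. The pyridone bears H2 on N2, and O8 sits on C1, the ring atom beside N2. In the products, the former H2 is bonded to O10 and the former H5 is bonded to O8. So two bonds form, O10-H2 and H5-O8, and two break, N5-H5 and N2-H2.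

As drawn, the step is a proton relay through 2-pyridone which converts a zwitterionic tetrahedral adduct into the neutral one.

Now back to the forecaster, who had only these structures to go on. The forecaster reasoned that charge separation between N5 and O10 would be very costly in the gas phase. It pictured both protons partway along shallow wells in the reactant. It judged that the cyclic arrangement would need little reorganisation. The forecaster concluded that the barrier should be low. It reasoned that O10 would be by far the strongest base present, and it expected N2-H2 to be clearly stretched at the saddle point. The forecaster thought that O8 would become more basic as the pyridone gained anionic character, and it expected O8 to draw H5 from N5. It expected N5-H5 to be stretched only moderately at the transition state.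

Now to the calculation, one question at a time. Keep in mind that what follows describes pictures set side by side: the reactants, the saddle point and the products. How high is the step?

Gas-phase electronic energy is meant, measured from the starting minimum; at the start of the path the molecules lie together as one complex.

The source of both energies and geometries is a neural network potential, OrbMol v2.

This step has a barrier that comes to 5.8 kcal/mol. The blind forecast of 3.0 kcal/mol for the barrier came out 2.8 kcal/mol too low. One arrangement and conformer of the partners was followed, and a lower one is not ruled out.

Next, look at the two bonds to hydrogen that form. O10-H2 at the transition state, 1.09 Å, is shorter than H5-O8, 1.40 Å. Compare O10-H2 measuring 0.99 Å at the product end of the path and H5-O8 measuring 1.00 Å at the end of the path.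

Lengths are one way of reading the saddle point, and bond orders are another. GFN2-xTB provided the Wiberg bond orders. The bonds that form have a bond order of 0.59 for O10-H2 at the saddle and a bond order of 0.26 for H5-O8. The bonds that break have a bond order of 0.62 for N5-H5 and a bond order of 0.26 for N2-H2. C3-O10 and O8-C1 go down in computed bond order from reactant to product. The saddle point gives them a bond order of 1.09 for C3-O10 and a bond order of 1.36 for O8-C1.

Now take the breaking bonds one at a time, beginning at N5. The optimised structures have N5-H5 at 1.05 Å in the path's first minimum and N5-H5 measuring 1.14 Å at the saddle. The guess of 1.15 Å for N5-H5 turned out 0.01 Å too long.

Finally, turn to the ring nitrogen of the pyridone. Here the computed geometries show an N2-H2 separation of 1.05 Å at the reactant end of the path and N2-H2 measuring 1.44 Å at the saddle point. The guess of 1.25 Å for N2-H2 was 0.19 Å too short. The potential stands in for ωB97M-V with def2-TZVPD. A fit to DFT on similar steps lowered the energy of the saddle point by three tenths of a kcal/mol. The electronic energies include no zero-point energy, and a hydrogen moves in this step.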